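Which bond of this ring has to give way, and how long is it at the top of the path? Look at the step as drawn: `O=[C:1]1[CH:2]=[C:5](c2ccccc2)[C@H:3]1C(F)F>>O=[C:1]=[CH:2]/[C:5](c1ccccc1)=[CH:3]/C(F)F`. As drawn, from left to right, this step is an electrocyclic ring opening of a cyclobutenone to a vinylketene.

The molecule on the left holds a four-membered carbon ring. Now read off the substituents: C1 carries the carbonyl oxygen, C5 the phenyl group and C3 the difluoromethyl group. What has to change on the way to the right-hand side? C1-C3 breaks, and it is the one bond that breaks. C1-C2 rises to a double bond, C5-C3 rises to a double bond, and C2-C5 drops to a single bond.

That leaves you with some open questions. How far has C1-C3 stretched at the transition state? Have the other three bonds kept pace with it? Does charge shift between C1 and C3 as they part? And how much energy does all of this take?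

Take the distance first. In the calculation, the ring starts with a C1-C3 distance of 1.58 Å at the reactant end of the path and reaches a C1-C3 distance of 2.12 Å at the transition state.

Now for the bonds. To follow them, note that bond orders are Wiberg bond orders in the IAO basis and charges are IAO charges, at B3LYP-D3(BJ)/def2-SVP. C1-C3 stands at 58% of its change in bond order at the transition state, with a C1-C3 bond order of 0.40. The three other bonds stand at a C1-C2 bond order of 1.34, a C5-C3 bond order of 1.27 and a C2-C5 bond order of 1.36. Where does that put the structure along the path? The saddle point is central, and the path runs in one stage.

What about the charges on the two parting atoms? The path opens with C1 with a charge of 0.37 e at the reactant end of the path and C3 with a charge of -0.20 e. Next comes C1 with a charge of 0.41 e at the transition state, beside C3 with a charge of -0.28 e.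

So how high is the top? Unless something else is named, an energy here is an electronic energy at ωB97M-V/def2-TZVP on geometries from B3LYP-D3(BJ)/def2-SVP in the gas phase, and a barrier is counted from the reactant at its lowest located minimum. The calculation gives a barrier of 27.4 kcal/mol at ωB97M-V/def2-TZVP//B3LYP-D3(BJ)/def2-SVP in the gas phase, in electronic energy, above the reactant at its lowest located minimum. And where does the step end? The energy balance of the whole step is a reaction energy of 1.5 kcal/mol at ωB97M-V/def2-TZVP//B3LYP-D3(BJ)/def2-SVP in the gas phase, in electronic energy, between the reactant and the product, each at its lowest located minimum.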